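`CO[c:5]1o[cH:8][cH:6][cH:3]1.CC(=O)OC[CH:1]=[O:2]`

Let us look at what is on the board. In the furan ring a methoxy group sits on C5, right beside the ring oxygen, while C8, the other carbon bonded to that oxygen, carries only a hydrogen. The second molecule is an aldehyde, with C1 double-bonded to O2, and C1 carries an acetoxymethyl group. We write the whole step out: `CO[c:5]1o[cH:8][cH:6][cH:3]1.CC(=O)OC[CH:1]=[O:2]>>CO[C@:5]12O[C@H:8]([CH:6]=[CH:3]1)[C@@H:1](COC(C)=O)[O:2]2`. As drawn, from left to right, this step is a hetero-Diels-Alder reaction of a diene with a heterodienophile.

Reading across the arrow, C8-C1 forms and C5-O2 forms. C6-C3 rises to a double bond. C8-C6 drops to a single bond, as does C3-C5, and C1-O2 drops to a single bond too. The product is drawn bicyclic, with the old ring oxygen as a bridge between C5 and C8. We follow the exo transition state, where the reacting atoms form a ring of six atoms.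

How high should this climb be? The forecaster reasoned that a furan would be a poor diene. It judged that a carbonyl would be a poor dienophile. The forecaster thought the ester group should make the carbonyl a better acceptor. For the overall energy, the forecaster expected the new bonds to be offset by what the furan ring gives up and by the bicyclic frame.

Now we need numbers, and we fix our terms: here the level is ωB97M-V/def2-TZVP//B3LYP-D3(BJ)/def2-SVP in the gas phase, energies are told in electronic energy and a barrier is measured from the separated molecules, save where something else is named. For this saddle point the calculation gives a 13.5 kcal/mol barrier above the separated molecules, in electronic energy at ωB97M-V/def2-TZVP//B3LYP-D3(BJ)/def2-SVP in the gas phase. The blind forecast of 23.0 kcal/mol for the barrier in electronic energy above the separated molecules at ωB97M-V/def2-TZVP//B3LYP-D3(BJ)/def2-SVP in the gas phase was 9.5 kcal/mol too high.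

We now walk along the kinds of energy. With the vibrational ground state included, we write a 15.3 kcal/mol barrier above the separated molecules, in electronic energy with zero-point energy at ωB97M-V/def2-TZVP//B3LYP-D3(BJ)/def2-SVP in the gas phase. Enthalpy is next on the board, with a 14.7 kcal/mol barrier above the separated molecules, in enthalpy at ωB97M-V/def2-TZVP//B3LYP-D3(BJ)/def2-SVP in the gas phase. Free energy then appears as a 28.3 kcal/mol barrier above the separated molecules, in free energy (harmonic, 1 atm) at ωB97M-V/def2-TZVP//B3LYP-D3(BJ)/def2-SVP in the gas phase. Giving the low modes their own treatment, we reach a 29.3 kcal/mol barrier above the separated molecules, in free energy (low modes after Grimme, 1 atm) at ωB97M-V/def2-TZVP//B3LYP-D3(BJ)/def2-SVP in the gas phase.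

A standard state is the reference concentration at which each species is counted when a free energy is quoted. Changing it in the harmonic column, we find a 26.4 kcal/mol barrier above the separated molecules, in free energy (harmonic, 1 M) at ωB97M-V/def2-TZVP//B3LYP-D3(BJ)/def2-SVP in the gas phase. The Grimme column then reads as a 27.4 kcal/mol barrier above the separated molecules, in free energy (low modes after Grimme, 1 M) at ωB97M-V/def2-TZVP//B3LYP-D3(BJ)/def2-SVP in the gas phase.

Now we follow the step to where it leads. The path's ends show a 2.9 kcal/mol reaction energy between the minima at the two ends of the path, in electronic energy at B3LYP-D3(BJ)/def2-SVP in the gas phase. The same ends also show a -4.0 kcal/mol reaction energy between the minima at the two ends of the path, in electronic energy at ωB97M-V/def2-TZVP//B3LYP-D3(BJ)/def2-SVP in the gas phase. The relaxed molecules give a -7.9 kcal/mol reaction energy between the separate, relaxed molecules of the two sides, in electronic energy at ωB97M-V/def2-TZVP//B3LYP-D3(BJ)/def2-SVP in the gas phase. The blind forecast of -6.0 kcal/mol for the reaction energy in electronic energy between the separate, relaxed molecules of the two sides at ωB97M-V/def2-TZVP//B3LYP-D3(BJ)/def2-SVP in the gas phase was 1.9 kcal/mol too high, which counts as a hit.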